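Let us read the structures before any energy comes in. The reactant is `C=[C:8]([CH:1]=[CH2:3])[C:5]1([NH2:4])CN1`. Look at C5: it belongs to a three-membered ring with one nitrogen, and outside that ring it carries an amino group, N4 with H4 on it. Its fourth bond goes to C8. What sits on C8? A methylene group through a double bond, and the vinyl group made of C1 and C3. You have a branched diene hanging on an amino-substituted small ring.

Now look at the products, `C=[C:8]=[CH:1][CH3:3]` and `[H]/[N:4]=[C:5]1/CN1`. Which bonds must change? C5-C8 breaks, and that splits the molecule into two fragments. N4-H4 breaks and C3-H4 forms, so the hydrogen passes from the amino nitrogen to the terminal vinyl carbon. C5-N4 rises to a double bond, which leaves an imine on the small ring. C1-C8 rises to a double bond and C1-C3 drops to a single bond, so C8 ends up doubly bonded on both sides, with a methyl group at the other end of the chain. Count the reacting atoms round: H4, N4, C5, C8, C1, C3. At the saddle point they form a ring of six atoms.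

How high is the climb, and how does the number move when the level is changed? You need a convention for that: barriers are counted from the minimum at the reactant end of the path; unless something else is named they are given in electronic energy, in the gas phase, at B3LYP-D3(BJ)/def2-SVP. The saddle point and the minima on both sides were optimised at that level, and every other level is a single point on those geometries.

Start with the geometry's own level, where the calculation gives a 67.3 kcal/mol barrier in electronic energy above the minimum at the reactant end of the path at B3LYP-D3(BJ)/def2-SVP in the gas phase. The products cost a reaction energy of 35.6 kcal/mol in electronic energy between the minima at the two ends of the path at B3LYP-D3(BJ)/def2-SVP in the gas phase. What does the dispersion term do here? The calculation finds that at B3LYP-D3(BJ)/def2-SVP, in electronic energy, the D3(BJ) dispersion term moves the barrier, counted from the minimum at the reactant end of the path, by 0.1 kcal/mol, which counts as about the same. The number behind that is a 67.4 kcal/mol barrier in electronic energy above the minimum at the reactant end of the path at B3LYP/def2-SVP//B3LYP-D3(BJ)/def2-SVP in the gas phase.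

Now on to the next level by name. The calculation gives a 73.9 kcal/mol barrier in electronic energy above the minimum at the reactant end of the path at M06-2X/def2-TZVP//B3LYP-D3(BJ)/def2-SVP in the gas phase, alongside a reaction energy of 36.9 kcal/mol in electronic energy between the minima at the two ends of the path at M06-2X/def2-TZVP//B3LYP-D3(BJ)/def2-SVP in the gas phase. And against the starting level? Here in electronic energy in the gas phase, the change from B3LYP-D3(BJ)/def2-SVP to M06-2X/def2-TZVP//B3LYP-D3(BJ)/def2-SVP raises the barrier, counted from the minimum at the reactant end of the path, by 6.6 kcal/mol.

One level remains. For the step from end to end the calculation gives a reaction energy of 36.8 kcal/mol in electronic energy between the minima at the two ends of the path at ωB97M-V/def2-TZVP//B3LYP-D3(BJ)/def2-SVP in the gas phase. For the climb it gives a 74.9 kcal/mol barrier in electronic energy above the minimum at the reactant end of the path at ωB97M-V/def2-TZVP//B3LYP-D3(BJ)/def2-SVP in the gas phase. Set beside the geometry's own level, in electronic energy in the gas phase, the change from B3LYP-D3(BJ)/def2-SVP to ωB97M-V/def2-TZVP//B3LYP-D3(BJ)/def2-SVP raises the barrier, counted from the minimum at the reactant end of the path, by 7.6 kcal/mol.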